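Student: When these two molecules join into a ring, where on the path does the top lie, and how do the two new bonds stand at each stage?

Tutor: Let us begin at the reactant end, where the two partners lie side by side in their complex and every bond is still as drawn. The one partner is `C/[N+:9]([CH2-:3])=[CH:8]/C#N`. Its nitrogen N9 carries the formal positive charge and a methyl group; on one side of N9 stands the methylene carbon C3 with the formal negative charge, on the other side the carbon C8, which bears the cyano group. The other partner is `NC(=O)[CH:5]=[CH2:4]`, an alkene whose terminal methylene is C4 and whose inner carbon C5 carries the amide group.

Now look at the product, `C[N:9]1[CH2:3][CH2:4][C@@H:5](C(N)=O)[C@H:8]1C#N`. It is a five-membered ring of one nitrogen and four carbons. To get there, C8-C5 forms and C3-C4 forms. The alkene bond C5-C4 drops to a single bond, and so does N9-C8. The shape of the transition state in the calculation is exo, with the amide partner s-trans.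

That leaves the questions you asked, and one more. Where on the path does the transition state lie? How high is it? How do the lengths and bond orders of the two new bonds stand at chosen points between the complex and the ring?

Two conventions are needed for what comes next. For the energies, the level is B3LYP-D3(BJ)/def2-SVP in the gas phase and the energies are given in electronic energy, unless something else is named; a barrier is counted from the complex of the two partners. For the bonds, by bond order is meant the Wiberg bond order in the IAO basis, by charge the IAO charge.

Walk onto the path and stop on the way up. What to look at here is the pair of gaps between the partners, the one from C8 to C5 and the one from C3 to C4, each with its bond order, and the energy that goes with them: at 26% of the stretch of the path in which the bonds change the electronic energy at B3LYP-D3(BJ)/def2-SVP in the gas phase is 6.1 kcal/mol above the complex of the two partners, with C8-C5 at 2.75 Å (bond order 0.11), C3-C4 at 2.50 Å (0.18).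

Next comes the question of the top. In the calculation, the transition state lies at 38% of the stretch of the path in which the bonds change. As for its character, judged by how far the bond changes have come, the transition state is early.

Go on beyond the top and stop again. Keep your eye on the same two contacts and on the energy, and set the values against those of the previous stop yourself: at 49% of the stretch of the path in which the bonds change the electronic energy at B3LYP-D3(BJ)/def2-SVP in the gas phase is 5.2 kcal/mol above the complex of the two partners, with C8-C5 at 2.49 Å (bond order 0.32), C3-C4 at 2.07 Å (0.55).

You also asked how the bond changes are spread over the path. For the bond at the cyano-bearing carbon, C8-C5 reaches half of its change at 63% of the stretch of the path in which the bonds change. For the bond at the methylene end, C3-C4 reaches half of its change at 47% of that stretch. On the overall shape, along the path the bonds change in one stage.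

What remains is the height. The path itself has a barrier of 7.2 kcal/mol in electronic energy above the complex of the two partners at B3LYP-D3(BJ)/def2-SVP in the gas phase. An energy taken on the same geometries with the second method yields a barrier of 8.7 kcal/mol in electronic energy above the complex of the two partners at ωB97M-V/def2-TZVP//B3LYP-D3(BJ)/def2-SVP in the gas phase.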